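In `C=[C:1](C)[N:6](O)[C:9](=[O:4])[NH2:5]>>C=[C:1](C)[NH2:5].O[N:6]=[C:9]=[O:4]`, you have to make C1-N5 and break N6-C1 and C9-N5. The class of this step gathers steps that start from one molecule, drawn from a public data set and recomputed alike, in each of which, as here, a carbon-nitrogen bond forms, two carbon-nitrogen bonds break and a carbon-nitrogen single bond becomes a double bond. Of a structure only the changing bonds, and which of them have an atom in common, decide on membership; 10 non-hydrogen atoms is the largest member's size. What are you looking at in the reactant? It is a urea with a hydroxyl group on one of its nitrogens: C9 carries the doubly bound O4, the amino nitrogen N5 and the substituted nitrogen N6. N6 bears that hydroxyl group, and its third bond runs to C1. And C1? It is an alkene carbon that bears a methyl group and a doubly bound methylene end. Which atom changes partners? N5, with its two hydrogens, passes from C9 to C1, the carbon that N6 gives up. At the saddle point the reacting atoms C1, N5, C9 and N6 form a four-membered ring, and O4 lies outside it. What is new in the products? You get two molecules. One is an enamine, with the amino group on C1 beside the methyl group and the methylene end. The other is an isocyanate in which N6-C9 rises to a double bond, with C9 doubly bound to both N6 and O4 and N6 bearing its hydroxyl group. Electronic energies in the gas phase, barriers from the minimum at the reactant end of the path; both levels on geometries from B3LYP-D3(BJ)/def2-SVP. From M06-2X/def2-TZVP to ωB97M-V/def2-TZVP this step's barrier goes from 76.8 kcal/mol to 74.9 kcal/mol: by -1.9 kcal/mol. Of its class 162 steps are computed alike: for them that move has a median of -1.2 kcal/mol, and eight of ten lie between -1.9 kcal/mol and -0.5 kcal/mol: this step lies at the lower edge of that span. What carries over to a next step computed alike is the barrier at M06-2X/def2-TZVP plus the class's median, with an allowance of 0.7 kcal/mol, as an estimate of the barrier at ωB97M-V/def2-TZVP: it held in eight of ten or more of these steps. This step's own barriers, 76.8 kcal/mol at M06-2X/def2-TZVP and 74.9 kcal/mol at ωB97M-V/def2-TZVP, differ by 1.9 kcal/mol; the sum with the median, 75.6 kcal/mol, is 0.7 kcal/mol off, within the allowance. This step is one of the 162 steps counted.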